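`Br[C:4]#[N+:7][O-:6].COC[C:8](C(F)F)=[O:3]`

If all I change is the group on C4, what else moves along with the barrier?

Here is the step as drawn for the bromo member: `Br[C:4]#[N+:7][O-:6].COC[C:8](C(F)F)=[O:3]>>COC[C@@:8]1(C(F)F)[O:6][N:7]=[C:4](Br)[O:3]1`. I read it as a ring closure. Two new bonds form in the same step, C4-O3 and O6-C8. The carbon end of the three-atom unit C4, N7, O6 picks up the ketone oxygen O3, and its oxygen end picks up the ketone carbon C8. C4-N7 is drawn triple in the starting molecule and double in the product, and O3-C8 drops to a single bond. At the transition state the reacting atoms form a ring of five atoms. The product, `COC[C@@:8]1(C(F)F)[O:6][N:7]=[C:4](Br)[O:3]1`, carries a ring of five atoms as well, made up of C4, N7, O6, C8 and O3.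

The ketone, `COC[C:8](=[O:3])C(F)F`, is the same throughout. Its C8 carries a difluoromethyl group and a methoxymethyl group. Only the other partner changes: `[O-:6][N+:7]#[C:4]Br` in the bromo member, `[CH:4]#[N+:7][O-:6]` in the hydrogen member, `[O-:6][N+:7]#[C:4]C(F)(F)F` in the trifluoromethyl member and `C=C[C:4]#[N+:7][O-:6]` in the vinyl member. In each of them the group sits directly on C4, one of the atoms that takes up a new bond, and it stays there in the product. It is bonded to neither O6 nor C8.

I sort the four by the atom attached to C4. The bromo member puts a bromine there, the hydrogen member a hydrogen, and the trifluoromethyl and vinyl members each a carbon. Those two carbons look quite different as drawn. In the trifluoromethyl member that carbon bears three fluorines and has single bonds only. In the vinyl member it is doubly bonded to a further carbon, which places a second multiple bond right beside C4.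

What does each group do to the height of the climb? The level is ωB97M-V/def2-TZVP//B3LYP-D3(BJ)/def2-SVP in the gas phase and the energies are given in electronic energy, unless something else is named; a barrier is counted from the separated molecules. In rising order of the barrier in electronic energy above the separated molecules at ωB97M-V/def2-TZVP//B3LYP-D3(BJ)/def2-SVP in the gas phase: the vinyl member, 7.5 kcal/mol; the bromo member, 8.6 kcal/mol; the trifluoromethyl member, 11.7 kcal/mol; the hydrogen member, 12.8 kcal/mol. That order spans a range of 5.3 kcal/mol between the lowest and the highest value of the barrier in electronic energy above the separated molecules at ωB97M-V/def2-TZVP//B3LYP-D3(BJ)/def2-SVP in the gas phase in the series. Beside it stands a range of 5.4 kcal/mol between the lowest and the highest value of the barrier in electronic energy above the separated molecules at B3LYP-D3(BJ)/def2-SVP in the gas phase in the series.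

With the order in hand, I take the transition states one quantity at a time. A distance comes next, on the bond that closes at the ketone carbon: in rising order of the length of O6-C8 at the transition state: the bromo member, 2.07 Å, and the hydrogen member, 2.08 Å, and the vinyl member, 2.10 Å, about the same; the trifluoromethyl member, 2.18 Å.

Now the bond orders, and one yardstick needs naming here: the bond orders are of Wiberg's kind, in the IAO basis, at B3LYP-D3(BJ)/def2-SVP. Where on the path does the transition state sit? The transition state is early in all four members.

How far have C4-O3 and O6-C8 come in each member? C4-O3 has made 25% of its change in bond order at the transition state of the bromo member, and O6-C8 has made 31% of its change in bond order. C4-O3 has made 28% of its change in bond order at the transition state of the vinyl member, and O6-C8 has made 31% of its change in bond order. At the transition state of the hydrogen member, O6-C8 and C4-O3 are about equally far along, and the two forming bonds have made 30% of their change in bond order on average at the transition state of the hydrogen member. At the transition state of the trifluoromethyl member, C4-O3 and O6-C8 are about equally far along, and the two forming bonds have made 30% of their change in bond order on average at the transition state of the trifluoromethyl member.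

How evenly do the two new connections grow? One figure per transition state answers that. The calculation assigns a synchronicity of 0.90 at the transition state of the bromo member and a synchronicity of 0.94 at the transition state of the vinyl member. Alongside those come a synchronicity of 0.95 at the transition state of the trifluoromethyl member and a synchronicity of 0.96 at the transition state of the hydrogen member.

That leaves the finished ring, set against the two starting molecules. In rising order of the reaction energy in electronic energy between the separate, relaxed molecules of the two sides at ωB97M-V/def2-TZVP//B3LYP-D3(BJ)/def2-SVP in the gas phase: the bromo member, -47.2 kcal/mol; the trifluoromethyl member, -44.4 kcal/mol, and the vinyl member, -44.4 kcal/mol, about the same; the hydrogen member, -41.6 kcal/mol.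

Does the reaction energy go along with the barrier here?

Among the four members, in four of the five pairs that differ in both, the lower barrier in electronic energy above the separated molecules at ωB97M-V/def2-TZVP//B3LYP-D3(BJ)/def2-SVP in the gas phase goes with the lower reaction energy between the separate, relaxed molecules of the two sides, in the other one with the higher; in one further pair the barrier differs though the reaction energy does not.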